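What sits on the reacting atoms? In `Br[c:6]1[cH:5][cH:3]o[cH:4]1` the ring oxygen joins C3 and C4, each of which bears a hydrogen, and the bromine stands on C6, next to C4. In `CC(=O)[C:7](C)=[CH2:2]` the atom C2 is a plain methylene end, while C7 bears a methyl group and an acetyl group.

Which bonds must change? C3-C2 forms and C4-C7 forms, giving `CC(=O)[C@@]1(C)C[C@H]2C=C(Br)[C@@H]1O2`, a bicycle with an oxygen bridge. The reacting atoms make a ring of six at the endo transition state, with the enone s-cis.

How high would one place the barrier from the structures alone? The forecaster reasoned that bonding at C3 and C4 costs the furan its cyclic stabilisation. It reasoned that the acetyl group helps the alkene react, while the methyl group on C7 should add to the cost. For the reaction energy, the forecaster argued that two new sigma bonds are paid for with two pi bonds, the ring's stabilisation and a quaternary carbon.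

From where is the energy counted? As a convention, barriers are counted from the separated molecules; unless something else is named they are given in electronic energy, in the gas phase, at ωB97M-V/def2-TZVP//B3LYP-D3(BJ)/def2-SVP. For this saddle point the calculation gives a barrier in electronic energy above the separated molecules at ωB97M-V/def2-TZVP//B3LYP-D3(BJ)/def2-SVP in the gas phase that comes to 19.8 kcal/mol. On the height of the climb, the blind forecast of 21.0 kcal/mol for the barrier in electronic energy above the separated molecules at ωB97M-V/def2-TZVP//B3LYP-D3(BJ)/def2-SVP in the gas phase was 1.2 kcal/mol too high, which counts as a hit. The blind forecast of -12.0 kcal/mol for the reaction energy in electronic energy between the separate, relaxed molecules of the two sides at ωB97M-V/def2-TZVP//B3LYP-D3(BJ)/def2-SVP in the gas phase was 2.5 kcal/mol too high.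

What does zero-point energy do? Here going from electronic energy to electronic energy with zero-point energy at B3LYP-D3(BJ)/def2-SVP in the gas phase raises the barrier, counted from the separated molecules, by 1.2 kcal/mol.

And the enthalpy? The enthalpy of activation is the enthalpy of the saddle point minus that of the starting molecules, thermal energy included. At this stage going from electronic energy to enthalpy at B3LYP-D3(BJ)/def2-SVP in the gas phase moves the barrier, counted from the separated molecules, by 0.6 kcal/mol, which counts as about the same.

What comes with free energy? The same saddle point then has a barrier in free energy (harmonic, 1 atm) above the separated molecules at ωB97M-V/def2-TZVP//B3LYP-D3(BJ)/def2-SVP in the gas phase that comes to 34.7 kcal/mol.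

How does the treatment of the low modes count? With it, going from electronic energy to free energy (low modes after Grimme, 1 atm) at B3LYP-D3(BJ)/def2-SVP in the gas phase raises the barrier, counted from the separated molecules, by 15.3 kcal/mol.

What remains is the standard state. There the computed value is a barrier in free energy (low modes after Grimme, 1 M) above the separated molecules at ωB97M-V/def2-TZVP//B3LYP-D3(BJ)/def2-SVP in the gas phase that comes to 33.2 kcal/mol.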